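Two bonds have to be made in `C=CC[N+:2](=[CH2:5])[O-:4].C[Se][CH:6]=[CH2:7]>>C=CC[N:2]1[CH2:5][CH2:7][C@H:6]([Se]C)[O:4]1`: C5-C7 and O4-C6. C5-N2 drops to a single bond, and C7-C6 drops to a single bond. N2-O4 is drawn single on both sides of the arrow.

What are the two molecules? The first is a nitrone. N2 bears the positive formal charge and an allyl group, and it is double-bonded to the methylene carbon C5. It is also single-bonded to O4, which bears the negative formal charge. The second is a vinyl selenide. C6 bears the selenium atom with its methyl group, and C7 is the methylene end of the carbon-carbon double bond.

Which end of that double bond meets which end of the nitrone? The product as drawn settles this. The methylene end C7 is bonded to the methylene carbon C5. C6, with selenium on it, is bonded to O4.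

What does the product look like? Walking from N2 through C5, C7, C6 and O4 leads back to N2, so a five-membered ring closes, and every ring bond is drawn single. The two methylene groups stand side by side in this ring, and the selenium group stands on the ring carbon next to oxygen. N2 now has three single bonds: to the allyl group, to C5 and to O4. The formal charges of the nitrone are gone from the drawing. The allyl group keeps its own double bond and takes no part. C6 is a stereocentre as drawn, carrying hydrogen, selenium, C7 and O4.

What shape does the transition state take? It is endo, and the reacting atoms form a ring of five atoms there.

Each number in a solvent rests on single points at the gas-phase geometries, in electronic energy at B3LYP-D3(BJ)/def2-SVP, and is set against the gas phase; the barrier is counted from the complex of the two partners; up to 0.5 kcal/mol counts as about the same. The calculation gives this step a barrier of 14.1 kcal/mol in the gas phase.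

In acetonitrile the conductor-like model raises the barrier by 1.3 kcal/mol and SMD raises it by 0.7 kcal/mol. In toluene the conductor-like model raises the barrier by 0.8 kcal/mol and SMD raises it by 0.2 kcal/mol: the second counts as about the same as in the gas phase. Between the two solvents in the conductor-like model the barrier differs by 0.5 kcal/mol, which counts as about the same.

The charges are IAO charges. The labelled atoms are N2, O4 and C5 of the nitrone and C6 and C7 of the vinyl selenide: at them C5-C7 and O4-C6 form, C5-N2 drops to a single bond, C7-C6 drops to a single bond, and N2-O4 is drawn single on both sides. Signs aside, the labelled atoms bear 0.28 e less charge at the transition state than at the reactant end of the path. Of every 100 steps computed alike whose labelled atoms bear over 0.10 e less charge, signs aside, at the transition state, acetonitrile in the conductor-like model lowers the barrier in 31, leaves it about the same in 36 and raises it in 33: this step is one of the 33 with the higher barrier; in SMD acetonitrile raises this step's barrier.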